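`CS[C:4](=[S:8])[O:1][C:5](C)(CC(=O)C(F)(F)F)[CH3:6]`

The reacting carbon C5 of `CS[C:4](=[S:8])[O:1][C:5](C)(CC(=O)C(F)(F)F)[CH3:6]` bears O1, the methyl carbon C6 with H6 and its two other hydrogens, another methyl group, and a methylene group that joins it to a ketone whose far side carries a trifluoromethyl group. O1 links C5 to C4, and C4 has a double bond to S8 and a methylthio group as its third substituent. The right side of the step holds two separate molecules, `CS[C:4]([SH:8])=[O:1]` and `C[C:5](CC(=O)C(F)(F)F)=[CH2:6]`.

As drawn, from left to right, this step is a Chugaev elimination.

The sulfur-containing product is built around C4, which has a double bond to O1, a single bond to S8 and the methylthio group, with the former H6 sitting on S8. The other product is an alkene with a ketone in its side chain: C5 and C6 are joined by a double bond, C6 is the methylene end, and C5 holds the methyl group and the methylene group next to the ketone. One new sigma bond appears on the product side: H6-S8 forms. Two bonds are gone: H6-C6 breaks and C5-O1 breaks. H6 passes from C6 to S8, and O1 passes from C5 to the sole possession of C4. C6-C5 rises to a double bond. O1-C4 rises to a double bond. C4-S8 drops to a single bond. At the transition state the reacting atoms form a ring of six atoms: H6, S8, C4, O1, C5 and C6.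

Both levels are run on one set of geometries, from B3LYP-D3(BJ)/def2-SVP; by reaction energy is meant the difference between the separate, relaxed molecules of the two sides; the comparison is of electronic energies in the gas phase.

The reaction energy of this step is 6.7 kcal/mol at B3LYP/def2-SVP, 15.0 kcal/mol at B3LYP-D3(BJ)/def2-SVP: a shift of +8.3 kcal/mol.

Within the class, over 224 counted steps, shifts run from +5.5 kcal/mol to +10.0 kcal/mol in eight cases of ten, with a median of +7.8 kcal/mol; this step is among those counted and lies inside that span.

With a further step of this class in hand, its reaction energy at B3LYP/def2-SVP plus 7.8 kcal/mol stands for the one at B3LYP-D3(BJ)/def2-SVP, give or take 2.3 kcal/mol, that span's farthest reach from its median; the margin is on the shift between the two levels alone, not on how accurate either level is.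

Worked on this step, 6.7 kcal/mol plus 7.8 kcal/mol makes 14.5 kcal/mol; the calculation at B3LYP-D3(BJ)/def2-SVP has 15.0 kcal/mol, 0.5 kcal/mol away, inside the margin; the rule aside, 8.3 kcal/mol separates the value at B3LYP/def2-SVP from the value at B3LYP-D3(BJ)/def2-SVP.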